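`O=C[C:2]1=[CH:7][C@H:4](c2ccccc2)[N:5]=[N:3][CH2:1]1`

C4-N5 and C1-N3 are the two bonds that have to break in `O=C[C:2]1=[CH:7][C@H:4](c2ccccc2)[N:5]=[N:3][CH2:1]1>>O=C[C:2](/[CH:7]=[CH:4]/c1ccccc1)=[CH2:1].[N:5]#[N:3]`. As drawn, from left to right, this step is a retro-Diels-Alder loss of dinitrogen from a 3,6-dihydropyridazine to a diene. The reactant is a six-membered ring holding two adjacent nitrogens. Read round the ring, the atoms are C1, C2, C7, C4, N5, N3, with double bonds at C7-C2 and N3-N5. C1 is a methylene carbon between N3 and C2. C2 carries a formyl group, and C7 carries one hydrogen. C4 carries one hydrogen and a phenyl group, and it is the ring's stereocentre. Two molecules stand on the product side. One is dinitrogen, just N3 and N5, and there N3-N5 rises to a triple bond. The other is an open-chain diene with the formyl group still on C2. Its C1 is a methylene end, and C2-C1 rises to a double bond. C7-C2 drops to a single bond. C4-C7 rises to a double bond, drawn trans, with the phenyl group on C4, and the stereocentre is gone. Note for later: no pair of atoms is newly joined on the product side, and what is left beyond the two breaks is a change of bond order. Both levels are run on one set of geometries, from B3LYP-D3(BJ)/def2-SVP; all energies are electronic energies in the gas phase; by reaction energy is meant the difference between the separate, relaxed molecules of the two sides. For this step the calculation gives a reaction energy of -40.8 kcal/mol at M06-2X/def2-TZVP and of -39.1 kcal/mol at ωB97M-V/def2-TZVP, a shift of +1.7 kcal/mol. In this class, with 345 steps counted, the shift has a median of +1.1 kcal/mol, eight of ten from +0.6 kcal/mol to +1.8 kcal/mol; this step, one of those counted, lies inside that span. On a further step of the class, its reaction energy at M06-2X/def2-TZVP plus 1.1 kcal/mol stands for the one at ωB97M-V/def2-TZVP, with a margin of 0.7 kcal/mol, as far as that span reaches from the median; it is the shift's spread that the margin measures: how near either level comes to the true value is another matter. For this step the rule yields -40.8 kcal/mol plus 1.1 kcal/mol, that is -39.7 kcal/mol, against -39.1 kcal/mol at ωB97M-V/def2-TZVP; the difference, 0.6 kcal/mol, is inside the margin.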